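How far does the barrier of this step differ from one level of theory to the next?

Let us start with the groups in the drawing, `COC(=O)c1cc(C)[n:7][c:2]([N:9]=[N+:1]=[N-:6])c1>>COC(=O)c1cc(C)[n:7]2[c:2](c1)[n:9][n:1][n:6]2`. On the left, the six-membered ring holds the nitrogen N7. One ring neighbour of N7 carries a methyl group. The other neighbour, C2, carries the azide chain, which runs from N9 through N1 to the end nitrogen N6. The ester group stands on the ring carbon opposite N7. So the end of the chain and the ring nitrogen are both within the same molecule, and N7-N6 forms. The new ring in the product has five atoms, four nitrogens and one carbon.

The step drawn here, read from left to right, is an azide-tetrazole ring closure.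

The saddle point and the minima on both sides were optimised at B3LYP-D3(BJ)/def2-SVP, in the gas phase. Every other level is a single point on those geometries. Before any energy, here is the convention: unless something else is named, barriers are counted from the minimum at the reactant end of the path and given in electronic energy, in the gas phase, at B3LYP-D3(BJ)/def2-SVP.

Two things are open. In which direction does each other level shift the barrier, and by how much? And what are the barriers themselves?

Two of the other levels keep the basis set of the optimisation, and we take those first.

With B3LYP-D3(BJ)/def2-SVP as the reference, B3LYP/def2-SVP//B3LYP-D3(BJ)/def2-SVP moves the barrier, counted from the minimum at the reactant end of the path, by no more than 0.9 kcal/mol, in electronic energy in the gas phase: the two values count as about the same.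

Then comes the second functional on that basis set.

With B3LYP-D3(BJ)/def2-SVP as the reference, PBE0-D3(BJ)/def2-SVP//B3LYP-D3(BJ)/def2-SVP moves the barrier, counted from the minimum at the reactant end of the path, by no more than 0.3 kcal/mol, in electronic energy in the gas phase: the two values count as about the same.

The remaining two levels use a different basis set.

With B3LYP-D3(BJ)/def2-SVP as the reference, B3LYP/6-31G(d)//B3LYP-D3(BJ)/def2-SVP gives a barrier, counted from the minimum at the reactant end of the path, that is 1.8 kcal/mol lower, in electronic energy in the gas phase (this shift includes the effect of dropping the dispersion correction).

The last of the four carries the dispersion term on that basis set.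

With B3LYP-D3(BJ)/def2-SVP as the reference, B3LYP-D3(BJ)/6-31G(d)//B3LYP-D3(BJ)/def2-SVP gives a barrier, counted from the minimum at the reactant end of the path, that is 2.7 kcal/mol lower, in electronic energy in the gas phase.

Now for the barriers, in the same order. The calculation gives the step a barrier of 19.8 kcal/mol in electronic energy above the minimum at the reactant end of the path at B3LYP-D3(BJ)/def2-SVP in the gas phase. The first single point assigns it a barrier of 20.7 kcal/mol in electronic energy above the minimum at the reactant end of the path at B3LYP/def2-SVP//B3LYP-D3(BJ)/def2-SVP in the gas phase. The second functional assigns it a barrier of 20.1 kcal/mol in electronic energy above the minimum at the reactant end of the path at PBE0-D3(BJ)/def2-SVP//B3LYP-D3(BJ)/def2-SVP in the gas phase. On the other basis set, the step has a barrier of 18.0 kcal/mol in electronic energy above the minimum at the reactant end of the path at B3LYP/6-31G(d)//B3LYP-D3(BJ)/def2-SVP in the gas phase. The final entry is a barrier of 17.1 kcal/mol in electronic energy above the minimum at the reactant end of the path at B3LYP-D3(BJ)/6-31G(d)//B3LYP-D3(BJ)/def2-SVP in the gas phase.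

What about the two ends of the path, the reactant and the product with its new ring? The level of the optimisation has a -1.4 kcal/mol reaction energy in electronic energy between the minima at the two ends of the path at B3LYP-D3(BJ)/def2-SVP in the gas phase. The first single point has a -0.3 kcal/mol reaction energy in electronic energy between the minima at the two ends of the path at B3LYP/def2-SVP//B3LYP-D3(BJ)/def2-SVP in the gas phase. For the second functional, the value is a -5.8 kcal/mol reaction energy in electronic energy between the minima at the two ends of the path at PBE0-D3(BJ)/def2-SVP//B3LYP-D3(BJ)/def2-SVP in the gas phase. The other basis set brings a -3.5 kcal/mol reaction energy in electronic energy between the minima at the two ends of the path at B3LYP/6-31G(d)//B3LYP-D3(BJ)/def2-SVP in the gas phase. The last value is a -4.7 kcal/mol reaction energy in electronic energy between the minima at the two ends of the path at B3LYP-D3(BJ)/6-31G(d)//B3LYP-D3(BJ)/def2-SVP in the gas phase.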